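`CC(C)C/[C:5](C)=[S+:2]/[O-:9].FC(F)(F)[C:1]#[C:3]C(F)(F)F`

Two bonds have to be made here, C5-C1 and O9-C3, in the reaction `CC(C)C/[C:5](C)=[S+:2]/[O-:9].FC(F)(F)[C:1]#[C:3]C(F)(F)F>>CC(C)C[C@:5]1(C)[S:2][O:9][C:3](C(F)(F)F)=[C:1]1C(F)(F)F`. Nothing is broken outright in the drawing: C5-S2 drops to a single bond, and C1-C3 drops to a double bond. Both stay in the ring as drawn.

Take the left-hand molecule. C5 carries a methyl group and a branched four-carbon chain, and it is double-bonded to S2, which bears the formal plus charge. S2 is joined to O9, which bears the formal minus charge. C5, S2 and O9 thus make a chain of three atoms, with C5 and O9 as its two ends. The alkyne has one trifluoromethyl group on C1 and one on C3. Both carbons carry the same group, so either one can take O9, and the labels simply mark the one that does. The drawn product holds a five-membered ring of one sulfur, one oxygen and three carbons. C5 is a stereocentre there, holding the methyl group, the chain, S2 and C1. The step drawn here, read from left to right, is a 1,3-dipolar cycloaddition of a sulfine (a thiocarbonyl oxide) to an alkyne.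

Numbers have to come in now. What follows is electronic energy at B3LYP-D3(BJ)/def2-SVP in the gas phase wherever nothing else is named, with each barrier counted from the complex of the two partners. Bond orders are Wiberg bond orders in the IAO basis. Take the pairs C5-C1 and O9-C3, the atoms that end up bonded. At 3% of the stretch of the path in which the bonds change the electronic energy at B3LYP-D3(BJ)/def2-SVP in the gas phase is 8.5 kcal/mol above the complex of the two partners, with C5-C1 at 2.82 Å (bond order 0.05), O9-C3 at 2.42 Å (0.09).

Where does the transition state lie on this stretch? The transition state lies at 40% of the stretch of the path in which the bonds change. What does that position say about the transition state? Judged by how far the bond changes have come, the transition state is early.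

How high is the climb for anyone wanting to run this? The calculation has a barrier in electronic energy above the complex of the two partners at B3LYP-D3(BJ)/def2-SVP in the gas phase that comes to 15.0 kcal/mol. Next to it stands a barrier in electronic energy above the complex of the two partners at ωB97M-V/def2-TZVP//B3LYP-D3(BJ)/def2-SVP in the gas phase that comes to 21.2 kcal/mol.

Then the question for anyone drawing arrows: do the two new bonds, C5-C1 and O9-C3, change together or one after the other? Along the path the bonds change in one stage. Where along the stretch does each new bond reach its midpoint? C5-C1 is half changed at 56% of the stretch of the path in which the bonds change, and O9-C3 is half changed at 49% of that stretch.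

Take C5-C1 and O9-C3 once more. At 97% of the stretch of the path in which the bonds change the electronic energy at B3LYP-D3(BJ)/def2-SVP in the gas phase is 29.7 kcal/mol below the complex of the two partners, with C5-C1 at 1.66 Å (bond order 0.92), O9-C3 at 1.37 Å (1.06). At 97% of that stretch the path is not yet at its end: the energy there lies 24.9 kcal/mol above the minimum at the product end of the path. The calculation puts the step at a -54.6 kcal/mol reaction energy in electronic energy between the minima at the two ends of the path at B3LYP-D3(BJ)/def2-SVP in the gas phase. The def2-SVP basis is too small for the bonds of oxidised sulfur. This step's reaction energy is better taken from ωB97M-V/def2-TZVP, which on the same geometries gives -47.0 kcal/mol.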